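The drawn reaction, `C/[N:1]=[N+:7](\C)[N-:4]C1CC1.FC[C:8]#[CH:2]>>C[N:1]1[N:7](C)[N:4](C2CC2)[CH:2]=[C:8]1CF`, places a methyl group on N1, a second methyl group on N7, a cyclopropyl group on N4, a fluoromethyl group on C8 and a hydrogen on C2. As drawn, from left to right, this step is a 1,3-dipolar cycloaddition of an azimine to an alkyne. The azimine `C/[N:1]=[N+:7](\C)[N-:4]C1CC1` is an open chain of three nitrogens, N1, N7 and N4. N1 is joined to N7 by a double bond and carries no formal charge, N7 carries the formal positive charge, and N4, joined to N7 by a single bond, carries the formal negative charge. One methyl group thus stands on a terminus of the chain and the other on its central atom, while the cyclopropyl group stands on the opposite terminus. The alkyne `[CH:2]#[C:8]CF` is terminal: C2 lies at the end of the triple bond C8-C2, and C8 is attached to a methylene carbon that bears the fluorine. Two bonds form. N1-C8 joins the methyl-bearing terminus to the carbon with the fluoromethyl group, and N4-C2 joins the cyclopropyl-bearing terminus to the carbon with the hydrogen. N1-N7 drops to a single bond. The triple bond C8-C2 is drawn as a double bond in the product. N7-N4 is drawn as a single bond on both sides of the arrow. New in `CN1C(CF)=CN(C2CC2)N1C` is a five-membered ring of three adjacent nitrogens and two carbons, with no formal charge anywhere in it. Each reacting atom keeps the group it carried in the reactants. The geometries come from B3LYP-D3(BJ)/def2-SVP; the barriers, electronic energies in the gas phase, count from the separated molecules. Between B3LYP-D3(BJ)/def2-SVP and ωB97M-V/def2-TZVP this step's barrier moves by +4.2 kcal/mol: from 9.8 kcal/mol to 14.0 kcal/mol. Its class, 255 steps computed alike, has a median of +6.0 kcal/mol for that change, with eight of ten from +3.8 kcal/mol to +7.3 kcal/mol: this step lies inside that span. A next step of this class computed alike: its barrier at B3LYP-D3(BJ)/def2-SVP plus the class's median, give or take 2.2 kcal/mol, is what to expect at ωB97M-V/def2-TZVP: it held in eight of ten or more of these steps. On this step itself 9.8 kcal/mol with the median added gives 15.8 kcal/mol, 1.8 kcal/mol from the 14.0 kcal/mol at ωB97M-V/def2-TZVP: within that allowance.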